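`CC(C)/[CH:9]=[S+:4]/[O-:8].C[C:1](C1CC1)=[CH2:5]>>CC(C)[C@@H:9]1[S:4][O:8][CH2:5][C@@:1]1(C)C1CC1`

`CC(C)/[CH:9]=[S+:4]/[O-:8].C[C:1](c1ncco1)=[CH2:5]>>CC(C)[C@H:9]1[S:4][O:8][CH2:5][C@:1]1(C)c1ncco1`

As drawn, from left to right, either reaction is a 1,3-dipolar cycloaddition of a sulfine (a thiocarbonyl oxide) to an alkene.

Both the cyclopropyl member and the oxazol-2-yl member start from the same sulfine, in which C9 carries an isopropyl group and one hydrogen and is double-bonded to the positively charged S4, which in turn bears the negatively charged O8. The three atoms C9, S4 and O8 make up the dipole. The partner in both is an alkene in which the terminal methylene carbon C5 is double-bonded to C1, and C1 carries a methyl group. Two bonds form, C9-C1 and O8-C5. No bond is drawn as breaking: C9-S4 drops to a single bond, C1-C5 drops to a single bond, and S4 and O8 lose their formal charges. The one group that is changed sits on C1, an atom at one end of the new bond C9-C1. In the cyclopropyl member it is a cyclopropyl group, a three-membered carbon ring joined to C1 through one ring carbon. In the oxazol-2-yl member it is an oxazol-2-yl group, a five-membered ring with one oxygen and one nitrogen, joined to C1 through the carbon between those two atoms. Each product is a neutral five-membered ring running C9, S4, O8, C5, C1, with the isopropyl group on C9 and both the methyl group and the changed group on C1.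

Either member's barrier starts from the separated molecules; the level B3LYP-D3(BJ)/def2-SVP and the gas phase hold for every barrier here; no lower barrier is named where the two lie within 1.0 kcal/mol; one set of geometries, from B3LYP-D3(BJ)/def2-SVP, serves both kinds of energy, and the harmonic frequencies come from there too; the zero-point-corrected energy is the electronic energy plus the zero-point energy of the harmonic vibrations. The members are compared by their endo transition states, and the exo ones are left out. Endo and exo go by the alkene's methyl group here, and not by the group that is varied.

The barriers in electronic energy are 11.8 kcal/mol for the cyclopropyl member and 7.4 kcal/mol for the oxazol-2-yl member; the oxazol-2-yl member's is the lower by 4.4 kcal/mol.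

In the zero-point-corrected energy the barrier is 13.3 kcal/mol for the cyclopropyl member and 8.8 kcal/mol for the oxazol-2-yl member: the oxazol-2-yl member has the lower one, by 4.5 kcal/mol.

With the change of the kind of energy the cyclopropyl member's barrier moves by +1.5 kcal/mol and the oxazol-2-yl member's by +1.4 kcal/mol; with its sign, as the oxazol-2-yl member's barrier less the cyclopropyl member's, the gap reads -4.4 kcal/mol and then -4.5 kcal/mol: a move of 0.1 kcal/mol.

Over 436 counted pairs, made of 356 reactions of this class, 1.5 kcal/mol is the median size of a barrier's move and 0.1 kcal/mol that of a gap's; eight of ten gaps move by 0.3 kcal/mol or less; where the gap is called in electronic energy, in 297 pairs, the order holds in the zero-point-corrected energy in 288, turns in none and is too close to call in 9; this pair is one of those counted.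

Where a further pair of the class comes in, take the gap in electronic energy as the estimate of the gap in the zero-point-corrected energy, usually to within 0.3 kcal/mol; the barriers themselves move at least twice as far: 1.5 kcal/mol in the median against 0.1 kcal/mol; what is counted is how the change of the kind of energy carries through a pair, not the error of the harmonic treatment.

This pair's gap moves by 0.1 kcal/mol, within the 0.3 kcal/mol that eight of ten keep; the pair's order holds: the oxazol-2-yl member has the lower barrier in electronic energy and in the zero-point-corrected energy.

How often such an estimate holds was counted on some computed cases of the class; for further cases it may hold less often.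

The def2-SVP basis is too small for the bonds of oxidised sulfur. The electronic barriers are better taken from ωB97M-V/def2-TZVP, which on the same geometries gives 23.5 kcal/mol for the cyclopropyl member and 19.6 kcal/mol for the oxazol-2-yl member.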